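What can be read off the structures before any number is asked for? The silyl azide `C[Si](C)(C)N=[N+]=[N-]` meets a trans alkene, in one case `C/C=C/[N+](=O)[O-]`, in the other `C/C=C/C`. The labelled reaction of the nitro member is `C[Si](C)(C)[N:5]=[N+:8]=[N-:6].C/[CH:2]=[CH:1]/[N+](=O)[O-]>>C[Si](C)(C)[N:5]1[N:8]=[N:6][C@H:2](C)[C@H:1]1[N+](=O)[O-]`. N5 carries the trimethylsilyl group and N6 is the free end of the azide. N5-C1 forms and N6-C2 forms, and a triazoline ring results. C2 carries a methyl group in both members. The group that varies sits directly on C1, an atom that gains a bond: a nitro group in one member, a methyl group in the other.

What would one think of this change without a computer? The forecaster reasoned that the azide would act as the nucleophile toward an alkene bearing a nitro group. It reasoned that the nitro group would bring down the empty orbital of the alkene and would polarise the double bond toward attack of N6 at C2. The plain dialkyl alkene was expected to offer a poorer orbital match. The forecaster expected the nitro member to have the lower barrier, with a clear gap between the two.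

To test this an energy convention has to be known: the level is ωB97M-V/def2-TZVP//B3LYP-D3(BJ)/def2-SVP in the gas phase and the energies are given in electronic energy, unless something else is named; a barrier is counted from the separated molecules. On the order of the two members, the blind forecast that the nitro member would have the lower barrier holds: the barrier in electronic energy above the separated molecules at ωB97M-V/def2-TZVP//B3LYP-D3(BJ)/def2-SVP in the gas phase for the nitro member, 19.4 kcal/mol, is lower than that for the methyl member, 23.7 kcal/mol. How wide is the separation? In the calculation the barrier in electronic energy above the separated molecules at ωB97M-V/def2-TZVP//B3LYP-D3(BJ)/def2-SVP in the gas phase of the nitro member lies 4.3 kcal/mol below that of the methyl member. As to its size, the blind forecast of 5.0 kcal/mol for the gap by which the nitro member would lie below the other, both barriers taken in electronic energy above the separated molecules at ωB97M-V/def2-TZVP//B3LYP-D3(BJ)/def2-SVP in the gas phase, came out 0.7 kcal/mol too large, which counts as a hit.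

What do the two saddle points look like? In each the reacting atoms form a ring of five atoms. The varied group stands on C1. The bond to ask about next is N5-C1, and the optimised structures say that N5-C1 at the transition state of the methyl member, 2.14 Å, is longer than that bond at the transition state of the nitro member, 2.09 Å. Then the bond at the other alkene carbon: N6-C2 at the transition state of the nitro member, 1.98 Å, is shorter than that bond at the transition state of the methyl member, 2.11 Å. Within the nitro member, N6-C2 at the transition state of the nitro member, 1.98 Å, is shorter than N5-C1, 2.09 Å. Within the methyl member, N5-C1 at the transition state of the methyl member, 2.14 Å, and N6-C2, 2.11 Å, are about the same.

Lengths are one measure, and bond orders are another, which need a definition: the bond orders are of Wiberg's kind, in the IAO basis, at B3LYP-D3(BJ)/def2-SVP. By that measure the mean share of their change in bond order that the two forming bonds have made at the transition state of the methyl member, 37%, and that at the transition state of the nitro member, 41%, are about the same. How evenly do the bonds change? Here the synchronicity at the transition state of the nitro member, 0.86, is smaller than that at the transition state of the methyl member, 0.95. On the position along the path, the transition state of the nitro member is central, and the transition state of the methyl member is early. Where does each step end? The computed result is that the reaction energy in electronic energy between the separate, relaxed molecules of the two sides at ωB97M-V/def2-TZVP//B3LYP-D3(BJ)/def2-SVP in the gas phase for the nitro member, -28.2 kcal/mol, is lower than that for the methyl member, -25.4 kcal/mol.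

And the N6-C2 distance at the transition state?

In this pair the lower barrier in electronic energy above the separated molecules at ωB97M-V/def2-TZVP//B3LYP-D3(BJ)/def2-SVP in the gas phase goes with the shorter N6-C2 distance at the transition state.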